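`FC(F)(F)[C:4]#[N+:9][O-:3].O=C1CCC[CH:5]=[C:7]1F`

Both reactions start from the same dipole, `[O-:3][N+:9]#[C:4]C(F)(F)F`, a nitrile oxide whose chain runs C4, N9, O3, with a trifluoromethyl group on C4. Its partner is a six-membered ring ketone with a double bond between C5 and C7: `O=C1CCC[CH:5]=[C:7]1F` in the fluoro member, `C[C:7]1=[CH:5]CCCC1=O` in the methyl member. C5 carries one hydrogen in both. C7 stands next to the ketone carbon and carries the group that varies, fluorine in one member and a methyl group in the other. The dipole adds across the double bond: C4-C5 forms, O3-C7 forms, and the reacting atoms close a ring of five atoms. The varied group thus sits directly on an atom that gains a bond.

What should fluorine do here in place of a methyl group? The forecaster reasoned that the methyl group would stand in the way of the dipole oxygen at C7. It expected the small fluorine to leave that approach open. The forecaster thought that the lone pairs of fluorine would push back into the double bond and keep C5 nucleophilic. It argued that a fluorinated alkene carbon would go willingly from planar to tetrahedral. Donation from the methyl group should help only a little against an electrophilic dipole. The forecaster concluded that the fluoro member would have the lower barrier, and that the gap would be clear.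

The level is ωB97M-V/def2-TZVP//B3LYP-D3(BJ)/def2-SVP in the gas phase and the energies are given in electronic energy, unless something else is named; a barrier is counted from the separated molecules. The blind forecast that the fluoro member would have the lower barrier does not hold: the barrier in electronic energy above the separated molecules at ωB97M-V/def2-TZVP//B3LYP-D3(BJ)/def2-SVP in the gas phase for the fluoro member, 13.0 kcal/mol, is higher than that for the methyl member, 10.7 kcal/mol. In the calculation, the barrier in electronic energy above the separated molecules at ωB97M-V/def2-TZVP//B3LYP-D3(BJ)/def2-SVP in the gas phase of the fluoro member lies 2.3 kcal/mol above that of the methyl member. The size of that gap comes next: the blind forecast of 2.0 kcal/mol for the gap by which the fluoro member would lie below the other, both barriers taken in electronic energy above the separated molecules at ωB97M-V/def2-TZVP//B3LYP-D3(BJ)/def2-SVP in the gas phase, came out 4.3 kcal/mol too large. Beside these stands a second pair of barriers: the barrier in electronic energy above the separated molecules at B3LYP-D3(BJ)/def2-SVP in the gas phase for the methyl member, 4.8 kcal/mol, is lower than that for the fluoro member, 7.1 kcal/mol.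

Where does each reaction end, once both new bonds stand? As computed, the reaction energy in electronic energy between the separate, relaxed molecules of the two sides at ωB97M-V/def2-TZVP//B3LYP-D3(BJ)/def2-SVP in the gas phase for the methyl member, -52.2 kcal/mol, is higher than that for the fluoro member, -56.4 kcal/mol.

How far have the bonds come at the transition state? The varied group stands on C7, and O3-C7 is the bond to ask about, then C4-C5. The charges are IAO charges and the bond orders are of Wiberg's kind, in the IAO basis, at B3LYP-D3(BJ)/def2-SVP. The transition state is early in both members. The two members are about the same in the share of its change in bond order that C4-C5 has made, the share of its change in bond order that O3-C7 has made, the charge on C4 and the charge on O3, all at the transition state. At the transition state of the fluoro member, C4-C5 is further along than O3-C7.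

What differs sits on the two carbons of the double bond, in their charges. At the atom that carries the varied group, the charge on C7 at the transition state of the fluoro member, 0.26 e, is more positive than that at the transition state of the methyl member, 0.00 e. At its partner in the double bond, the charge on C5 at the transition state of the methyl member, -0.12 e, is more positive than that at the transition state of the fluoro member, -0.17 e.

Does the charge on C5 go along with the barrier in this pair?

In this pair the lower barrier in electronic energy above the separated molecules at ωB97M-V/def2-TZVP//B3LYP-D3(BJ)/def2-SVP in the gas phase goes with the less negative charge on C5 at the transition state.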